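What barrier does each level of theory give for the step below, and how far does each number stand from the barrier at the level used to optimise the structures?

In `C[N:2]=[N+:6]=[N-:1].CC(C)(C)O/[CH:8]=[CH:9]/C>>CC(C)(C)O[C@@H:8]1[N:1]=[N:6][N:2](C)[C@H:9]1C`, N2 of the azide carries a methyl group and N1, at the other end, carries no group; C8 of the alkene carries the tert-butoxy group through its oxygen, and C9 carries a methyl group. The step drawn here, read from left to right, is a 1,3-dipolar cycloaddition of an azide to an alkene. N2-C9 and N1-C8 are the two new bonds. N2-N6 drops to a single bond, and C9-C8 drops to a single bond. At the saddle point the reacting atoms form a ring of five atoms.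

The saddle point and the minima on both sides were optimised at B3LYP-D3(BJ)/def2-SVP in the gas phase, and every other level here is a single point on those structures. What does each single point give for the barrier? How far does each result stand from the barrier of the optimisation level?

Unless something else is named, an energy here is an electronic energy at B3LYP-D3(BJ)/def2-SVP in the gas phase and a barrier is counted from the separated molecules. The optimisation level itself yields a barrier of 16.0 kcal/mol above the separated molecules, in electronic energy at B3LYP-D3(BJ)/def2-SVP in the gas phase. The first single point, on the same basis set, comes to a barrier of 23.4 kcal/mol above the separated molecules, in electronic energy at B3LYP/def2-SVP//B3LYP-D3(BJ)/def2-SVP in the gas phase. A change of basis set alone brings a barrier of 19.8 kcal/mol above the separated molecules, in electronic energy at B3LYP-D3(BJ)/def2-TZVP//B3LYP-D3(BJ)/def2-SVP in the gas phase. The next functional, with its own basis set, gives a barrier of 19.9 kcal/mol above the separated molecules, in electronic energy at M06-2X/6-31G(d)//B3LYP-D3(BJ)/def2-SVP in the gas phase. The last functional appears with two basis sets, and the first of them yields a barrier of 20.6 kcal/mol above the separated molecules, in electronic energy at ωB97X-D/def2-SVP//B3LYP-D3(BJ)/def2-SVP in the gas phase. The second of them brings a barrier of 24.5 kcal/mol above the separated molecules, in electronic energy at ωB97X-D/def2-TZVP//B3LYP-D3(BJ)/def2-SVP in the gas phase.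

Now the reaction energies, in the same order of levels. The calculation starts from a -29.9 kcal/mol reaction energy between the separate, relaxed molecules of the two sides, in electronic energy at B3LYP-D3(BJ)/def2-SVP in the gas phase, and next comes a -23.0 kcal/mol reaction energy between the separate, relaxed molecules of the two sides, in electronic energy at B3LYP/def2-SVP//B3LYP-D3(BJ)/def2-SVP in the gas phase. The following pair is a -23.3 kcal/mol reaction energy between the separate, relaxed molecules of the two sides, in electronic energy at B3LYP-D3(BJ)/def2-TZVP//B3LYP-D3(BJ)/def2-SVP in the gas phase and a -37.4 kcal/mol reaction energy between the separate, relaxed molecules of the two sides, in electronic energy at M06-2X/6-31G(d)//B3LYP-D3(BJ)/def2-SVP in the gas phase. The closing pair is a -36.8 kcal/mol reaction energy between the separate, relaxed molecules of the two sides, in electronic energy at ωB97X-D/def2-SVP//B3LYP-D3(BJ)/def2-SVP in the gas phase and a -30.4 kcal/mol reaction energy between the separate, relaxed molecules of the two sides, in electronic energy at ωB97X-D/def2-TZVP//B3LYP-D3(BJ)/def2-SVP in the gas phase.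

That leaves the distance of each barrier from the optimisation level, taken once more level by level. For the first single point, from B3LYP-D3(BJ)/def2-SVP to B3LYP/def2-SVP//B3LYP-D3(BJ)/def2-SVP the barrier, counted from the separated molecules, rises by 7.4 kcal/mol; both barriers are in electronic energy in the gas phase. With the change of basis set alone, from B3LYP-D3(BJ)/def2-SVP to B3LYP-D3(BJ)/def2-TZVP//B3LYP-D3(BJ)/def2-SVP the barrier, counted from the separated molecules, rises by 3.8 kcal/mol; both barriers are in electronic energy in the gas phase. For the next functional, from B3LYP-D3(BJ)/def2-SVP to M06-2X/6-31G(d)//B3LYP-D3(BJ)/def2-SVP the barrier, counted from the separated molecules, rises by 3.9 kcal/mol; both barriers are in electronic energy in the gas phase. For the last functional, on its first basis set, from B3LYP-D3(BJ)/def2-SVP to ωB97X-D/def2-SVP//B3LYP-D3(BJ)/def2-SVP the barrier, counted from the separated molecules, rises by 4.6 kcal/mol; both barriers are in electronic energy in the gas phase. On its second basis set, from B3LYP-D3(BJ)/def2-SVP to ωB97X-D/def2-TZVP//B3LYP-D3(BJ)/def2-SVP the barrier, counted from the separated molecules, rises by 8.5 kcal/mol; both barriers are in electronic energy in the gas phase.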